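Question: for the hydrogen shift `O=[N+]([O-])[CH2:2]/[CH:3]=[CH:4]\[CH:8]=[CH2:5]>>O=[N+]([O-])/[CH:2]=[CH:3]\[CH:4]=[CH:8]/[CH3:5]`, how high is the barrier, and in how many ways can it be quoted?

Read the structures as drawn. C2 carries the nitro group and the migrating H2, and it is joined to C3. At the other end of the chain stands C5, a terminal methylene carbon joined to C8. H2-C2 breaks and H2-C5 forms. C2-C3 rises to a double bond and C3-C4 drops to a single bond. C4-C8 rises to a double bond and C8-C5 drops to a single bond. The product `C/C=C\C=C/[N+](=O)[O-]` has the nitro group on a double-bonded carbon and a methyl end.

The forecaster reasoned that the nitro group would stabilise negative character on the carbon that gives up the hydrogen. It expected this to trim the barrier of the parent pentadiene shift, counted from a reactant conformer that it guessed to have the diene extended. The forecaster argued that the product should profit from conjugation of the nitro group with both double bonds. It also thought that two internal alkenes should be more stable than a terminal one, so that the step should run clearly toward the product.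

A convention comes before any number: energies are given in electronic energy at ωB97M-V/def2-TZVP//B3LYP-D3(BJ)/def2-SVP in the gas phase, unless something else is named, and a barrier is counted from the reactant at its lowest located minimum. The saddle point stands as a 38.4 kcal/mol barrier in electronic energy above the reactant at its lowest located minimum at ωB97M-V/def2-TZVP//B3LYP-D3(BJ)/def2-SVP in the gas phase. The blind forecast of 33.0 kcal/mol for the barrier in electronic energy above the reactant at its lowest located minimum at ωB97M-V/def2-TZVP//B3LYP-D3(BJ)/def2-SVP in the gas phase lies 5.4 kcal/mol under the calculated value. On the balance of the two sides, the blind forecast of -9.0 kcal/mol for the reaction energy in electronic energy between the separate, relaxed molecules of the two sides at ωB97M-V/def2-TZVP//B3LYP-D3(BJ)/def2-SVP in the gas phase lies 8.5 kcal/mol under the calculated value.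

Now the kind of energy. Adding zero-point energy leaves a 35.5 kcal/mol barrier in electronic energy with zero-point energy above the reactant at its lowest located minimum at ωB97M-V/def2-TZVP//B3LYP-D3(BJ)/def2-SVP in the gas phase. The thermal terms lead to a 34.6 kcal/mol barrier in enthalpy above the reactant at its lowest located minimum at ωB97M-V/def2-TZVP//B3LYP-D3(BJ)/def2-SVP in the gas phase. The free energy of activation is the free energy of the saddle point minus that of the reactant, with thermal and entropic terms included. In the harmonic treatment it is a 37.7 kcal/mol barrier in free energy (harmonic, 1 atm) above the reactant at its lowest located minimum at ωB97M-V/def2-TZVP//B3LYP-D3(BJ)/def2-SVP in the gas phase. With the other handling of the low modes the calculation has a 36.9 kcal/mol barrier in free energy (low modes after Grimme, 1 atm) above the reactant at its lowest located minimum at ωB97M-V/def2-TZVP//B3LYP-D3(BJ)/def2-SVP in the gas phase. At the other standard state the same saddle point is a 36.9 kcal/mol barrier in free energy (low modes after Grimme, 1 M) above the reactant at its lowest located minimum at ωB97M-V/def2-TZVP//B3LYP-D3(BJ)/def2-SVP in the gas phase.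

Next the level of theory: with the saddle point and the minima on both sides kept as optimised at B3LYP-D3(BJ)/def2-SVP, the barrier in electronic energy above the reactant at its lowest located minimum in the gas phase comes to 33.4 kcal/mol at B3LYP-D3(BJ)/def2-SVP, 37.4 kcal/mol at M06-2X/6-311+G(d,p), 31.6 kcal/mol at PBE0-D3(BJ)/def2-SVP, 38.1 kcal/mol at ωB97X-D/def2-TZVP and 38.4 kcal/mol at ωB97M-V/def2-TZVP. Finally the medium: going from the gas phase to the SMD (solvation model based on density) continuum model of acetonitrile at B3LYP-D3(BJ)/def2-SVP, in electronic energy, moves the barrier, counted from the reactant at its lowest located minimum, by 0.3 kcal/mol, which counts as about the same, and going from the gas phase to the SMD (solvation model based on density) continuum model of toluene at B3LYP-D3(BJ)/def2-SVP, in electronic energy, moves the barrier, counted from the reactant at its lowest located minimum, by 0.0 kcal/mol, which counts as about the same.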